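`C/C(c1ccccn1)=[C:4]1\[CH2:7][C:9](=O)[O:5]1>>CC(c1ccccn1)=[C:4]=[CH2:7].O=[C:9]=[O:5]`

`C/C(c1ccncc1)=[C:4]1\[CH2:7][C:9](=O)[O:5]1>>CC(c1ccncc1)=[C:4]=[CH2:7].O=[C:9]=[O:5]`

As drawn, from left to right, either reaction is a loss of carbon dioxide from a 4-alkylidene beta-lactone to an allene.

The four-membered ring is the same in both reactions: it holds C4, C7, C9 and O5. C7 is a methylene carbon, C9 carries the carbonyl oxygen, and O5 links C9 back to C4. Outside the ring, C4 is double-bonded to a carbon that bears a methyl group and a pyridine ring. Two ring bonds break in each reaction, C7-C9 and O5-C4. Of the two ring bonds that stay, C7-C4 rises to a double bond and C9-O5 rises to a double bond. The one change from member to member is the point of attachment on the pyridine ring. In the 2-pyridyl member, the attachment carbon stands right beside the ring nitrogen. In the 4-pyridyl member, it stands straight across the ring from that nitrogen. In both, the group sits on the carbon next to C4, and that carbon keeps its bonds as drawn. Each member gives its own allene, with C4 as the central carbon, C7 as the methylene end, and the methyl and pyridyl groups on the far end. The other product is carbon dioxide, built from C9, O5 and the carbonyl oxygen.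

A gap is called only where it is larger than 1.0 kcal/mol; one set of geometries, from B3LYP-D3(BJ)/def2-SVP, serves both kinds of energy, and the harmonic frequencies come from there too; the barriers are given at B3LYP-D3(BJ)/def2-SVP, in the gas phase, all of them; the zero of both barriers is the reactant at its lowest located minimum; a free energy here means 298.15 K and an ideal gas at 1 atm for every molecule.

The barriers in electronic energy are 47.8 kcal/mol for the 2-pyridyl member and 49.7 kcal/mol for the 4-pyridyl member: the two lie 1.9 kcal/mol apart, and the 2-pyridyl member has the lower barrier.

In free energy the calculation gives 43.8 kcal/mol for the 2-pyridyl member and 45.5 kcal/mol for the 4-pyridyl member; the 2-pyridyl member's is the lower by 1.7 kcal/mol.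

The barriers move by -4.0 kcal/mol for the 2-pyridyl member and by -4.2 kcal/mol for the 4-pyridyl member between electronic energy and free energy: the gap (the 4-pyridyl member's barrier less the 2-pyridyl member's) goes from +1.9 kcal/mol to +1.7 kcal/mol and so moves by 0.2 kcal/mol.

With 59 pairs of 50 reactions of this class counted, 4.0 kcal/mol is the median size of a barrier's move and 0.6 kcal/mol that of a gap's; eight of ten gaps move by 0.8 kcal/mol or less; of the 42 pairs whose gap is called in electronic energy, the order in free energy is the same in 38, the reverse in none and too close to call in 4; this pair is among those counted.

As for a further pair of this class, the gap in free energy is usually found within 0.8 kcal/mol of the gap in electronic energy; a single barrier is another matter: its median move, 4.0 kcal/mol, is at least twice the gap's, 0.6 kcal/mol; these numbers leave aside how near the harmonic treatment comes to the truth.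

This pair's own move of the gap, 0.2 kcal/mol, lies within the 0.8 kcal/mol that covers eight cases of ten; the pair's order holds: the 2-pyridyl member has the lower barrier in electronic energy and in free energy.

How often such an estimate holds was counted on some computed cases of the class; for further cases it may hold less often.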